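Which bonds change in `C/[C:5](C1OCCO1)=[S+:3]\[O-:9].FC(F)[C:6]#[CH:4]>>C[C@@:5]1(C2OCCO2)[S:3][O:9][C:6](C(F)F)=[CH:4]1`, and how high is the barrier of this step?

C5 carries a methyl group and a dioxolane ring, joined through the ring carbon that stands between the two oxygens. C5 is doubly bonded to S3, S3 bears a formal positive charge, and O9, singly bonded to S3, bears a formal negative charge. The reactant `C/[C:5](=[S+:3]\[O-:9])C1OCCO1` thus offers a chain of three atoms, C5, S3 and O9. The partner `[CH:4]#[C:6]C(F)F` offers a triple bond between C4 and C6. C4 is the terminal carbon and carries one hydrogen; C6 carries the difluoromethyl group, whose carbon holds two fluorines and one hydrogen.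

A chain of three atoms and a triple bond close a ring when the ends of the chain join the two alkyne carbons. The product `C[C@:5]1(C2OCCO2)[CH:4]=[C:6](C(F)F)[O:9][S:3]1` shows how the ends pair up: C5 joins C4, the carbon with the hydrogen, and O9 joins C6, the carbon with the difluoromethyl group. Two bonds form in this one step, C5-C4 and O9-C6. The product as drawn bears no formal charges. C5-S3 drops to a single bond, and S3 then holds two single bonds, to C5 and to O9. C4-C6 stands as a double bond in the product, and C4 keeps its hydrogen. C5 ends up with four different groups: the methyl group, the dioxolane ring, S3 and C4. The dioxolane ring and the difluoromethyl group stay as drawn. At the saddle point the reacting atoms C5, S3, O9, C6 and C4 form a ring of five atoms.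

Each number in a solvent rests on single points at the gas-phase geometries, in electronic energy at B3LYP-D3(BJ)/def2-SVP, and is set against the gas phase; the barrier is counted from the complex of the two partners; up to 0.5 kcal/mol counts as about the same. For this step the calculation finds a barrier of 20.7 kcal/mol in the gas phase. In the conductor-like model acetonitrile raises the barrier by 0.8 kcal/mol and toluene raises it by 0.5 kcal/mol: the second counts as about the same as in the gas phase. In SMD acetonitrile lowers the barrier by 0.2 kcal/mol and toluene lowers it by 0.3 kcal/mol: both count as about the same as in the gas phase. For acetonitrile SMD leaves the barrier 1.0 kcal/mol below the conductor-like model's, the larger of the two gaps between the models. By charge is meant the IAO charge. The labelled atoms are C5, S3 and O9 of the three-atom chain and C6 and C4 of the alkyne; at them C5-C4 and O9-C6 form, C5-S3 drops to a single bond, and C4-C6 goes from the triple bond drawn to a double bond. The labelled atoms bear 0.39 e less charge, whatever its sign, at the transition state than at the reactant end of the path. Of every 100 steps computed alike whose labelled atoms bear over 0.10 e less charge, signs aside, at the transition state, acetonitrile in the conductor-like model lowers the barrier in 31, leaves it about the same in 36 and raises it in 33: this step is one of the 33 with the higher barrier; in SMD acetonitrile leaves this step's barrier about the same.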